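`CC(=O)[N-:8][N+:1](C)=[CH2:5].COC(OC)[C:2]#[CH:9]>>COC(OC)[C:2]1=[CH:9][N:8](C(C)=O)[N:1](C)[CH2:5]1`

`CC(=O)[N-:8][N+:1](C)=[CH2:5].N#CC[C:2]#[CH:9]>>CC(=O)[N:8]1[N:1](C)[CH2:5][C:2](CC#N)=[CH:9]1`

Read from left to right, both reactions drawn here are of one class: each is a 1,3-dipolar cycloaddition of an azomethine imine to an alkyne.

Both reactions share one azomethine imine, a chain of C5, N1 and N8 in which the methylene carbon C5 stands doubly bonded to N1, N1 bears a methyl group and a formal positive charge, and N8 bears an acetyl group and a formal negative charge. Each partner is a terminal alkyne, with C2 triply bonded to C9 and one hydrogen on C9. In both reactions, two bonds form: C5-C2 and N8-C9. No bond breaks as drawn; C5-N1 drops to a single bond and C2-C9 drops to a double bond. The one group that is changed sits on C2, an atom that gains a bond. In the dimethoxymethyl member, C2 carries a carbon with one hydrogen and two methoxy groups. In the cyanomethyl member, C2 carries a methylene group ending in a cyano group. Each product is neutral and holds a five-membered ring with two adjacent nitrogen atoms and one ring double bond. In that ring the atoms run N8, N1, C5, C2, C9, with C2-C9 as the double bond, and the changed group stands on C2.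

The kind of energy and the medium stay the same throughout: electronic energy, in the gas phase; the two barriers have the same kind of zero: the separated molecules; the energies at both levels rest on the geometries optimised at B3LYP-D3(BJ)/def2-SVP; no lower barrier is named where the two lie within 1.0 kcal/mol.

The dimethoxymethyl member's barrier stands at 12.5 kcal/mol and the cyanomethyl member's at 14.3 kcal/mol at B3LYP/def2-SVP; between the two lies a gap of 1.8 kcal/mol, the dimethoxymethyl member being the lower.

The dimethoxymethyl member comes to a barrier of 4.5 kcal/mol at B3LYP-D3(BJ)/def2-SVP, the cyanomethyl member to one of 6.1 kcal/mol, a gap of 1.6 kcal/mol with the dimethoxymethyl member as the lower.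

The dimethoxymethyl member's barrier moves by -8.0 kcal/mol from B3LYP/def2-SVP to B3LYP-D3(BJ)/def2-SVP, the cyanomethyl member's by -8.2 kcal/mol; the gap, the cyanomethyl member's barrier less the dimethoxymethyl member's, goes from +1.8 kcal/mol to +1.6 kcal/mol: a move of 0.2 kcal/mol.

Over 150 counted pairs, made of 171 reactions of this class, a gap moves by 0.5 kcal/mol in the median where a barrier moves by 8.2 kcal/mol (sizes alone), and by 1.1 kcal/mol or less in eight pairs of ten; 103 of the pairs have a gap that is called at B3LYP/def2-SVP: at B3LYP-D3(BJ)/def2-SVP the order is kept in 94 of these, turned round in 1 and too close to call in 8; this pair is one of those counted.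

Turning to a further pair of the class, take the gap at B3LYP/def2-SVP as the estimate of the gap at B3LYP-D3(BJ)/def2-SVP, usually to within 1.1 kcal/mol; a single barrier is another matter: its median move, 8.2 kcal/mol, is at least twice the gap's, 0.5 kcal/mol; how true either level is lies outside these numbers.

Here the gap moves by 0.2 kcal/mol, which is within the allowance of 1.1 kcal/mol; the pair's order holds: the dimethoxymethyl member has the lower barrier at B3LYP/def2-SVP and at B3LYP-D3(BJ)/def2-SVP.

How often such an estimate holds was counted on some computed cases of the class; for further cases it may hold less often.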